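On seeing the two structures, the forecaster thought of a three-atom unit closing onto a triple bond in one act. What can be read off the drawing comes before that reasoning. The reaction is `N#C[C-:4]=[N+:9]=[O:8].[CH:7]#[CH:1]>>N#C[c:4]1[cH:7][cH:1][o:8][n:9]1`. To fix the names, partner A is `N#C[C-:4]=[N+:9]=[O:8]`, which bears C4, O8 and N9, and partner B is `[CH:7]#[CH:1]`, which bears C1 and C7. A cyano group stands on C4, which carries the formal negative charge; N9 carries the formal positive charge and is drawn between C4 and O8. C4-C7 forms and C1-O8 forms, and the product `N#Cc1ccon1` is a ring of five atoms.

What did the forecaster make of this? The forecaster reasoned that the cyano group would pull down the empty orbital of its bearer, so that the filled orbital of the alkyne could feed into it. It reasoned that this contact should be strongest at the carbon end of the three-atom unit. The carbon-carbon contact was therefore expected to be the tighter of the two at the saddle point, and the carbon-oxygen contact was expected to be noticeably longer. The forecaster argued that the ring closure should release a great deal of energy, so the saddle point should come early on the way. Long forming bonds and only slight bending of both molecules were what it pictured. The forecaster judged that barriers of this family would be low, and it thought that the cyano group should help further.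

A sceptic asks what has to be known, and in which order. Is there one saddle point or several? In the calculation, the path has a single stage, and at its top the reacting atoms make a ring of five atoms. Is that top a true saddle point? The optimised structure has a single imaginary frequency of 444i cm-1.

How long is the carbon-carbon contact there? The geometry shows a C4-C7 distance of 2.22 Å at the transition state. On this length, the forecast of 2.20 Å for C4-C7 is 0.02 Å shorter than the calculated value and counts as a hit. For scale, the same pair of atoms ends at a C4-C7 distance of 1.43 Å at the product end of the path.

What of the contact to oxygen? The saddle point carries a C1-O8 distance of 2.38 Å at the transition state. The forecast of 2.40 Å for C1-O8 is 0.02 Å longer than the calculated value and counts as a hit. The finished ring has a C1-O8 distance of 1.34 Å at the product end of the path.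

Lengths alone do not say how much bond there is, and a measure of bonding has to be named: the charges are IAO charges and the bond orders are of Wiberg's kind, in the IAO basis, at B3LYP-D3(BJ)/def2-SVP. By that measure C4-C7 has covered 21% of the way to its product bond order at the transition state, and C1-O8 has covered 16% of the way to its product bond order. Over the pair, on average the two forming bonds stand at 19% of their change in bond order. Where does that place the saddle point along the way? The blind forecast that the transition state would be early holds: the transition state is early.

Does charge pass between the two molecules at this point? The computed charges say that partner A has taken up 0.05 e of charge at the transition state.

Only now does the height matter, and a height needs a convention: unless something else is named, an energy here is an electronic energy at ωB97M-V/def2-TZVP on geometries from B3LYP-D3(BJ)/def2-SVP in the gas phase, and a barrier is counted from the separated molecules. What does it cost to bring each molecule into its shape at the saddle point? In this decomposition, the 18.0 kcal/mol of electronic energy to distort partner A, the 4.1 kcal/mol of electronic energy to distort partner B and the electronic interaction energy of -11.7 kcal/mol between them add up to the barrier of 10.4 kcal/mol in electronic energy above the separated molecules at B3LYP-D3(BJ)/def2-SVP in the gas phase. Which molecule pays what is then a matter of one comparison: the electronic distortion energy of partner A at B3LYP-D3(BJ)/def2-SVP in the gas phase, 18.0 kcal/mol, is larger than that of partner B, 4.1 kcal/mol.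

That figure belongs to the level of the geometry. How high is the climb with the energy of the convention just named? The single-point energy yields a 13.3 kcal/mol barrier in electronic energy above the separated molecules at ωB97M-V/def2-TZVP//B3LYP-D3(BJ)/def2-SVP in the gas phase. As to the height, the blind forecast of 12.0 kcal/mol for the barrier in electronic energy above the separated molecules at ωB97M-V/def2-TZVP//B3LYP-D3(BJ)/def2-SVP in the gas phase lies 1.3 kcal/mol under the calculated value and counts as a hit.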